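`CC/[CH:7]=[N+:8](/C)[CH2-:5].C1CC1[C:1]#[CH:4]`

On the ylide, C7 bears an ethyl group and a hydrogen, N8 bears a methyl group and the formal positive charge, and C5 is a methylene end with the formal negative charge. The alkyne has a cyclopropyl group on C1 and a hydrogen on C4. The step is drawn as `CC/[CH:7]=[N+:8](/C)[CH2-:5].C1CC1[C:1]#[CH:4]>>CC[C@H:7]1[N:8](C)[CH2:5][C:1](C2CC2)=[CH:4]1`. As drawn, from left to right, this step is a 1,3-dipolar cycloaddition of an azomethine ylide to an alkyne. Two bonds form, C7-C4 and C5-C1, and they close a ring of five atoms. In the product a double bond joins C1 and C4, and C7-N8 drops to a single bond.

The forecaster reasoned that neither end of the ylide has a stabilizing group, so the dipole would lie very high in energy. The ethyl group on C7 should add a slight cost, and the cyclopropyl group on C1 should add almost none. It reasoned that such a dipole should react readily with a simple multiple bond. The forecaster argued that consuming the charge-separated ylide would release energy. It expected two new carbon-carbon sigma bonds to replace a pi bond of the alkyne and the delocalized pi system of the ylide. The forecaster thought that relieving the triple bond into a trigonal alkene should add still more.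

Unless something else is named, barriers are counted from the separated molecules and given in electronic energy, in the gas phase, at ωB97M-V/def2-TZVP//B3LYP-D3(BJ)/def2-SVP. The calculation finds a barrier of 3.0 kcal/mol at ωB97M-V/def2-TZVP//B3LYP-D3(BJ)/def2-SVP in the gas phase, in electronic energy, above the separated molecules. The blind forecast of 9.0 kcal/mol for the barrier in electronic energy above the separated molecules at ωB97M-V/def2-TZVP//B3LYP-D3(BJ)/def2-SVP in the gas phase was 6.0 kcal/mol too high. With zero-point energy, the same saddle point has a barrier of 4.7 kcal/mol at ωB97M-V/def2-TZVP//B3LYP-D3(BJ)/def2-SVP in the gas phase, in electronic energy with zero-point energy, above the separated molecules. Enthalpy gives a barrier of 4.1 kcal/mol at ωB97M-V/def2-TZVP//B3LYP-D3(BJ)/def2-SVP in the gas phase, in enthalpy, above the separated molecules. Free energy then shows a barrier of 17.0 kcal/mol at ωB97M-V/def2-TZVP//B3LYP-D3(BJ)/def2-SVP in the gas phase, in free energy (harmonic, 1 atm), above the separated molecules. Low modes after Grimme give a barrier of 17.8 kcal/mol at ωB97M-V/def2-TZVP//B3LYP-D3(BJ)/def2-SVP in the gas phase, in free energy (low modes after Grimme, 1 atm), above the separated molecules. The standard state of a free energy names the reference pressure or concentration of each species, and for dissolved molecules that reference is a molar concentration. On the molar standard state, the harmonic treatment gives a barrier of 15.1 kcal/mol at ωB97M-V/def2-TZVP//B3LYP-D3(BJ)/def2-SVP in the gas phase, in free energy (harmonic, 1 M), above the separated molecules. The low-mode treatment on that standard state comes to a barrier of 15.9 kcal/mol at ωB97M-V/def2-TZVP//B3LYP-D3(BJ)/def2-SVP in the gas phase, in free energy (low modes after Grimme, 1 M), above the separated molecules.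

The step has a reaction energy of -81.7 kcal/mol at ωB97M-V/def2-TZVP//B3LYP-D3(BJ)/def2-SVP in the gas phase, in electronic energy, between the minima at the two ends of the path. The path also carries a reaction energy of -78.5 kcal/mol at B3LYP-D3(BJ)/def2-SVP in the gas phase, in electronic energy, between the minima at the two ends of the path. The separated molecules show a reaction energy of -85.4 kcal/mol at ωB97M-V/def2-TZVP//B3LYP-D3(BJ)/def2-SVP in the gas phase, in electronic energy, between the separate, relaxed molecules of the two sides. The blind forecast of -70.0 kcal/mol for the reaction energy in electronic energy between the separate, relaxed molecules of the two sides at ωB97M-V/def2-TZVP//B3LYP-D3(BJ)/def2-SVP in the gas phase was 15.4 kcal/mol too high.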